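Student: How does the ring of `CC1CC(C)N(O)N1` come apart into two fragments, and what does the way there look like?

Tutor: Begin with the bonds, named by their atom labels. In the labelled drawing `C[CH:7]1[NH:5][N:2](O)[CH:1](C)[CH2:3]1` the ring has five members: C7, N5, N2, C1 and C3. C7-C3 breaks and C1-N2 breaks. Cutting a ring at two places gives two fragments. One keeps C7, N5 and N2, with the hydroxyl group still on N2, and is drawn as `C[CH-:7]/[NH+:5]=[N:2]\O`, with a negative formal charge on C7 and a positive one on N5. The other keeps C1 and C3 and is propene, `C[CH:1]=[CH2:3]`. In the drawings C1-C3 rises to a double bond, and so does N5-N2. Each of the two ring carbons C7 and C1 carries a methyl group, and each methyl group goes along with its own fragment.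

That leaves several things open, and the drawings alone answer none of them. How high is the barrier? Where on the way does the transition state lie? Do the bond changes come in one stage or in several? And how long are the two breaking bonds at given places along the way?

Two conventions are needed for what comes next. On energies, what follows is electronic energy at B3LYP-D3(BJ)/def2-SVP in the gas phase wherever nothing else is named, with each barrier counted from the minimum at the reactant end of the path. On bonds, by bond order is meant the Wiberg bond order in the IAO basis.

Now walk from the ring toward the fragments and keep your eye on the two ring bonds that are to be cut, watching both their lengths and their bond orders. The calculation finds that 25% into the stretch of the path in which the bonds change, the electronic energy at B3LYP-D3(BJ)/def2-SVP in the gas phase stands at 33.3 kcal/mol above the minimum at the reactant end of the path; C7-C3 is 1.78 Å long (bond order 0.85), C1-N2 is 2.01 Å long (0.69).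

What is the shape of the whole change? On that question, along the path the bonds change in one stage. For each of the two bonds one can also ask where its own midpoint of change lies: C7-C3 is half changed at 51% of the stretch of the path in which the bonds change, and C1-N2 is half changed at 44% of that stretch.

The next thing to look for is the top of the profile. As for its place, the transition state comes at 59% of that stretch. Judged by how far the bond changes have come, the transition state is late. The height of that top is a barrier in electronic energy above the minimum at the reactant end of the path at B3LYP-D3(BJ)/def2-SVP in the gas phase that comes to 52.7 kcal/mol. A single-point energy on the same geometries yields a barrier in electronic energy above the minimum at the reactant end of the path at ωB97M-V/def2-TZVP//B3LYP-D3(BJ)/def2-SVP in the gas phase that comes to 63.6 kcal/mol.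

What remains is to look once again at the same two distances and their bond orders, and at the energy that goes with them. At the far end, 98% into the stretch of the path in which the bonds change, the electronic energy at B3LYP-D3(BJ)/def2-SVP in the gas phase stands at 44.7 kcal/mol above the minimum at the reactant end of the path; C7-C3 is 2.75 Å long (bond order 0.06), C1-N2 is 2.81 Å long (0.05).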